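Notes to self on the carbene step. Start at the reactant end of the path, where no bond has started to change. Two molecules stand there: `[Cl:1][C:6][Cl:3]` and `CCC(C)(C)[C:2]#[CH:8]`. At the other end of the path lies `CCC(C)(C)[C:2]1=[CH:8][C@@:6]1([Cl:1])[Cl:3]`. The step drawn here, read from left to right, is an addition of a singlet carbene to an alkyne (a cyclopropene forms).

Now the atoms, one molecule at a time. The carbene is dichlorocarbene: C6 carries Cl1 and Cl3 and nothing else, so it is a two-coordinate carbon with two bonds to chlorine. It has no hydrogen on it and no carbon neighbour, and its two substituents are the same.

The alkyne has seven carbons and is terminal. C8 carries one hydrogen, and C2 is joined to C8 by the triple bond. The other neighbour of C2 is a quaternary carbon, which bears two methyl groups and an ethyl group. So the two alkyne carbons differ in what they carry: C8 has a hydrogen as its one substituent, and C2 has a branched alkyl group whose branching point sits directly on it.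

What has to happen, reading straight off the drawings: two bonds form, C6-C8 and C6-C2, and both start from the one carbene carbon. As drawn, no bond breaks. C6 is joined to both alkyne carbons in the product, so a ring closes through C6, C8 and C2.

The product's ring has three members. C8-C2 is drawn triple in the alkyne and double in the product, where it is the double bond of the ring. C6 has four neighbours in the product: Cl1, Cl3, C8 and C2. Both chlorines stay on C6 in the drawing. C8 keeps its hydrogen, and C2 keeps the quaternary carbon. No bond inside the alkyl group changes as drawn.

Two questions remain for the path. How far have C6-C8 and C6-C2 come at the saddle point, and where does this step stand among others of its class?

A bond's progress is the share made of its change in Wiberg bond order from end to end of the path; the energies, electronic, in the gas phase, at B3LYP-D3(BJ)/def2-SVP, count from the complex of the two partners. The step has a barrier of 2.7 kcal/mol and a reaction energy of -69.4 kcal/mol. At the saddle point C6-C8 measures 2.56 Å (bond order 0.26) and C6-C2 measures 2.20 Å (bond order 0.26). 23%: so far, on the mean, the two forming bonds have come at the saddle point; over 207 steps of the class, computed alike, the median is 27%, and the middle eight tenths run from 20% to 36%: this step lies inside that span. Of these steps the half with a reaction energy of -55.8 kcal/mol or under has its saddle points at a median of 25%, the other half at 32%: in this class the bonds have come less far at the saddle points of the more downhill steps; this step is of the more downhill half. Three classes, computed alike and ordered by their median reaction energies, each with that median and, behind it, the median of how far the bonds have come at its saddle points: this step's class, 207 steps: -55.8 kcal/mol, 27%; a [3,3]-sigmatropic rearrangement of an allylic imidate to an amide (the Overman type), 221 steps: -20.4 kcal/mol, 44%; a [2,3]-sigmatropic rearrangement of a propargylic sulfenate to an allenyl sulfoxide, 78 steps: +4.1 kcal/mol, 50%. Eight of ten or more of the steps of this step's class keep within 9 points of its median; allow for as much on a next step of the class; less far the more downhill that next step is. At the more reliable ωB97M-V/def2-TZVP the median reaction energy for the [2,3]-sigmatropic rearrangement of a propargylic sulfenate to an allenyl sulfoxide would be about -4 kcal/mol in place of +4.1 kcal/mol, so over half of the steps counted for it are downhill, not uphill.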